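I begin with the frontier orbitals of two molecules: partner A is `O=C(C[Se:9]CC(=O)C(F)(F)F)C(F)(F)F`, which bears Se9, and partner B is `C[C:2](=[O:3])[O:4][OH:8]`, which bears C2, O3, O4, H8 and O8. For the selenium compound I note the HOMO of partner A at -7.0 eV at B3LYP-D3(BJ)/def2-SVP and the LUMO of partner A at -2.3 eV at B3LYP-D3(BJ)/def2-SVP. For the other molecule I note the HOMO of partner B at -7.8 eV at B3LYP-D3(BJ)/def2-SVP and the LUMO of partner B at -0.4 eV at B3LYP-D3(BJ)/def2-SVP. I set the two pairings side by side: the gap from the HOMO of partner A to the LUMO of partner B at B3LYP-D3(BJ)/def2-SVP, 6.6 eV, is larger than the gap from the HOMO of partner B to the LUMO of partner A at B3LYP-D3(BJ)/def2-SVP, 5.4 eV. I leave the direction of electron flow open for now.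

Next I write the step down as drawn: `O=C(C[Se:9]CC(=O)C(F)(F)F)C(F)(F)F.C[C:2](=[O:3])[O:4][OH:8]>>O=C(C[Se:9](CC(=O)C(F)(F)F)=[O:8])C(F)(F)F.C[C:2]([OH:3])=[O:4]`.

As drawn, from left to right, this step is an oxidation of a selenide to the selenoxide by a peracid.

I read the bonds off the drawing. Se9 carries two methylene arms, and each arm leads to a ketone carbonyl bearing a trifluoromethyl group. In the other molecule, C2 holds the methyl group, O3 and O4, and the chain runs on from O4 to O8 to H8. Se9-O8 forms. O8-O4 breaks. O8-H8 breaks and H8-O3 forms. That makes two bonds formed and two broken. C2-O3 drops to a single bond, and O4-C2 rises to a double bond.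

Three questions now. Do all these changes come in one stage? Which bonds move ahead of the others? Where does the transition state lie?

I go to the saddle point, which has 2.15 Å for Se9-O8 and 1.56 Å for H8-O3 and 1.03 Å for O8-H8 and 1.89 Å for O8-O4 at the transition state. It carries a single imaginary frequency of 296i cm-1. What stretches in that mode? O8-O4 makes up 51% of the stretching of the four forming and breaking bonds in the imaginary mode, and Se9-O8 makes up 41% of the stretching of the four forming and breaking bonds in the imaginary mode.

How far has each bond come? The bond orders are of Wiberg's kind, in the IAO basis and the charges are IAO charges, at B3LYP-D3(BJ)/def2-SVP. For the heavy atoms, Se9-O8 stands at 42% of its change in bond order at the transition state, and O8-O4 stands at 53% of its change in bond order. For the hydrogen, H8-O3 stands at 18% of its change in bond order, and O8-H8 stands at 16% of its change in bond order. Across all four, the four forming and breaking bonds have made 32% of their change in bond order on average. I can place the saddle point now: this is an early transition state.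

On the course of the path, along the path the bonds change in one stage. Along the path O8-O4 changes before H8-O3, and along the path Se9-O8 changes before O8-H8. Along the path H8-O3 and O8-H8 change together.

Back to my open point: which partner gives electrons? Partner A has given up 0.48 e of charge at the transition state. On the selenium itself I compare a charge of 0.23 e on Se9 at the reactant end of the path with a charge of 0.61 e on Se9 at the transition state.

Now the energies. What follows is electronic energy with zero-point energy at ωB97M-V/def2-TZVP on geometries from B3LYP-D3(BJ)/def2-SVP in the gas phase, with each barrier counted from the complex of the two partners, wherever nothing else is named. The climb comes out as a barrier of 23.2 kcal/mol above the complex of the two partners, in electronic energy with zero-point energy at ωB97M-V/def2-TZVP//B3LYP-D3(BJ)/def2-SVP in the gas phase.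

What does it cost to bend each partner into shape? The electronic distortion energy of partner A at B3LYP-D3(BJ)/def2-SVP in the gas phase, 1.0 kcal/mol, is smaller than that of partner B, 31.5 kcal/mol. Opposite that cost stands an electronic interaction energy of -27.1 kcal/mol between the two distorted partners at the transition state at B3LYP-D3(BJ)/def2-SVP in the gas phase.

Where does the step end? I finish at a reaction energy of -37.3 kcal/mol between the minima at the two ends of the path, in electronic energy with zero-point energy at ωB97M-V/def2-TZVP//B3LYP-D3(BJ)/def2-SVP in the gas phase.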